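At the reactant end of the path, before any bond has started to change, two molecules are present and neither is joined to the other. The reaction as drawn is `CC(=O)[CH:9]=[N+:1]=[N-:2].c1coc([C:6]#[N:8])n1>>CC(=O)[C@@H:9]1[N:1]=[N:2][N:8]=[C:6]1c1ncco1`.

What is the molecule on the left? It is `CC(=O)[CH:9]=[N+:1]=[N-:2]`. Its carbon C9 carries one hydrogen and an acetyl group and is double-bonded to N1. N1 is double-bonded to the terminal nitrogen N2. As drawn, N1 bears a formal positive charge and N2 a formal negative charge. The carbonyl carbon of the acetyl group is attached directly to C9, so a carbon-oxygen double bond stands next to this reacting carbon.

What is its partner? It is `[N:8]#[C:6]c1ncco1`. Its cyano group consists of C6 and N8, joined by a triple bond. C6 is attached to a carbon of an oxazole ring, and that ring carbon lies between the ring oxygen and the ring nitrogen. N8 is the terminal atom and carries nothing further.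

What comes out? The product is `CC(=O)[C@@H:9]1[N:1]=[N:2][N:8]=[C:6]1c1ncco1`. Its new ring has five atoms, three nitrogens and two carbons, running C9, N1, N2, N8, C6 and back to C9. It carries no formal charges as drawn.

The step drawn here, read from left to right, is a 1,3-dipolar cycloaddition of a diazo compound to a nitrile.

Which bonds form? Two new bonds form. C9-C6 joins the diazo carbon to the cyano carbon, and N2-N8 joins the terminal nitrogen of the diazo group to the cyano nitrogen. No bond breaks.

Which of the existing bonds differ between the two sides? C9-N1 drops to a single bond. C6-N8 is drawn triple in the nitrile and double in the product. N1-N2 is drawn double on both sides of the arrow.

What do the former reacting atoms carry in the product? C9 is now a ring carbon with four single bonds, to C6, N1, its hydrogen and the acetyl group, and it is a stereocentre. C6 is a ring carbon double-bonded to N8, and it still carries the oxazole ring. The acetyl group and the oxazole ring are drawn unchanged on both sides.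

What joins the two ends of the path? A single saddle point lies between them, and there the reacting atoms C9, N1, N2, N8 and C6 form a ring of five atoms.

How far a bond has come means the share that it has made of its change in Wiberg bond order between the path's two ends; energies are electronic, at B3LYP-D3(BJ)/def2-SVP, in the gas phase, counted from the complex of the two partners. This step's barrier is 26.5 kcal/mol and its reaction energy +0.2 kcal/mol. The saddle point in numbers: C9-C6 1.95 Å (bond order 0.46) and N2-N8 2.27 Å (bond order 0.30).

The 53 steps of its class, computed alike, have a median of 33% for how far the two forming bonds have come at the saddle point, and eight of ten lie between 28% and 37%; here it is 37% on the mean: this step lies at the upper edge of that span, within a point of its end. Up to a reaction energy of -10.0 kcal/mol, their median, these steps make up the more downhill half, with saddle points at a median of 31%; the other half at 36%: in this class the bonds have come less far at the saddle points of the more downhill steps; this step is of the less downhill half. Three classes computed alike, in the order of their median reaction energies, each with that median and with the median of how far the bonds have come at its saddle points: 66 steps of the kind a 1,3-dipolar cycloaddition of a carbonyl oxide to an alkene: -52.5 kcal/mol, 21%; 75 steps of the kind a transfer of two hydrogens from formic acid to an imine, drawn as one step: -19.4 kcal/mol, 50%; this step's own class, 53 steps: -10.0 kcal/mol, 33%. Over the steps of this step's class the bond in C9-C6's place is the further along at the saddle point in 55 of every 100, the one in N2-N8's place in 0; in 45 the two are level or no call can be made; in this step C9-C6 is the further along. On a next step of this step's class allow for 5 points to either side of the class's median: eight of ten or more of its steps lie within that; less far the more downhill that next step is. With the geometries unchanged, a better level, ωB97M-V/def2-TZVP, gives this step a reaction energy of -5.6 kcal/mol. In electronic energy the step is therefore downhill, not uphill. At ωB97M-V/def2-TZVP the median reaction energy for this step's class would be about -15 kcal/mol in place of -10.0 kcal/mol.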